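Before the forecaster lay the drawn step, `CC[N+:3](=[CH2:7])[O-:5].FC(F)(F)[C:6]1=[CH:1]CCC1>>CC[N:3]1[CH2:7][C@@H:1]2CCC[C@:6]2(C(F)(F)F)[O:5]1`, together with the bonds that change, the level, the medium and the question. Every number of the calculation stayed out of its sight.

As drawn, from left to right, this step is a 1,3-dipolar cycloaddition of a nitrone to an alkene. The group on the reacting carbon of the ring sits under the dipole's middle atom, and the ring that holds the reacting double bond points away from that atom. Partner A is `[CH2:7]=[N+:3]([O-:5])CC`, which bears N3, O5 and C7, and partner B is `FC(F)(F)[C:6]1=[CH:1]CCC1`, which bears C1 and C6.

In partner A, N3 carries an ethyl group, a double bond to C7 and a single bond to O5, with a formal positive charge on N3 and a formal negative charge on O5. Partner B is a ring of five carbons in which C1 and C6 are the two alkene atoms; C6 carries the trifluoromethyl group and C1 carries one hydrogen. Two bonds form: C7 joins C1, and O5 joins C6. C7-N3 drops to a single bond, and C1-C6 drops to a single bond. The product holds a new ring of five atoms, N3, C7, C1, C6 and O5, fused to the carbocycle at C1-C6.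

The forecaster expected C7-C1 to form ahead of O5-C6 because it pictured alkene electron density pushed toward C1, with C7 as the better electrophilic partner there; that picture of the alkene is probably mistaken, since the electron-withdrawing trifluoromethyl group on C6 should leave C1 the electron-poor end. The forecaster assumed that the quaternary carbon C6 would hold the carbon-oxygen bond back. From this the forecaster expected a C7-C1 distance at the transition state shorter than the O5-C6 distance. The barrier should depend on the trifluoromethyl group in two ways. The forecaster expected that group to raise the barrier at the carbon receiving the oxygen. It reasoned that the same group would lower the alkene's orbital energies and speed the addition somewhat. The forecaster concluded that the barrier would come from a balance of these effects. Both forming bonds should stay long against their product values, and the forecaster concluded that the transition state would be early.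

The calculation begins with geometry. As yardsticks for the two new bonds, the optimised structures offer C7-C1 at 1.55 Å at the product end of the path and O5-C6 at 1.43 Å. The saddle point between the two sides has a single imaginary frequency of 354i cm-1. Of the stretching of the two forming bonds in the imaginary mode, C7-C1 makes up 69%. That structure has C7-C1 at 2.17 Å at the transition state, and the forecast of 2.15 Å for C7-C1 came out 0.02 Å too short, which counts as a hit. For the carbon-oxygen bond, the same structure has O5-C6 at 2.15 Å; the forecast of 2.40 Å for O5-C6 came out 0.25 Å too long.

For the energies of the step, energies are given in electronic energy at ωB97X-D/def2-TZVP//B3LYP-D3(BJ)/def2-SVP in the gas phase and a barrier is counted from the separated molecules, unless something else is named. The whole step comes to a -34.0 kcal/mol reaction energy between the separate, relaxed molecules of the two sides, in electronic energy at ωB97X-D/def2-TZVP//B3LYP-D3(BJ)/def2-SVP in the gas phase. Partner by partner, the electronic distortion energy of partner B at B3LYP-D3(BJ)/def2-SVP in the gas phase, 10.0 kcal/mol, is smaller than that of partner A, 14.5 kcal/mol. Between the two partners acts an electronic interaction energy of -20.2 kcal/mol between the two distorted partners at the transition state at B3LYP-D3(BJ)/def2-SVP in the gas phase. One set of structures, the saddle point and the minima on both sides as optimised at B3LYP-D3(BJ)/def2-SVP, gives a barrier in electronic energy above the separated molecules in the gas phase of 4.2 kcal/mol at B3LYP-D3(BJ)/def2-SVP, 5.5 kcal/mol at M06-2X/6-31G(d), 3.3 kcal/mol at PBE0-D3(BJ)/def2-SVP, 10.4 kcal/mol at ωB97M-V/def2-TZVP and 13.1 kcal/mol at ωB97X-D/def2-TZVP. The blind forecast of 15.0 kcal/mol for the barrier in electronic energy above the separated molecules at ωB97X-D/def2-TZVP//B3LYP-D3(BJ)/def2-SVP in the gas phase came out 1.9 kcal/mol too high, which counts as a hit. Once a medium surrounds the molecules, the barrier, counted from the separated molecules, rises by 1.7 kcal/mol on the way from the gas phase into the SMD (solvation model based on density) continuum model of toluene, at B3LYP-D3(BJ)/def2-SVP, in electronic energy. Next, the barrier, counted from the separated molecules, rises by 2.0 kcal/mol on the way from the gas phase into the SMD (solvation model based on density) continuum model of acetonitrile, at B3LYP-D3(BJ)/def2-SVP, in electronic energy.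

Among the frontier orbitals of the two partners, the gap from the HOMO of partner B to the LUMO of partner A at B3LYP-D3(BJ)/def2-SVP, 6.6 eV, is larger than the gap from the HOMO of partner A to the LUMO of partner B at B3LYP-D3(BJ)/def2-SVP, 5.7 eV. For the electrons and bonds at the saddle point, by bond order is meant the Wiberg bond order in the IAO basis, by charge the IAO charge, at B3LYP-D3(BJ)/def2-SVP. Partner A has given up 0.04 e of charge at the transition state, and partner B has taken up 0.04 e of charge at the transition state. Along the path the bonds change in one stage. The two new bonds appear at the saddle point with a C7-C1 bond order of 0.39 at the transition state and an O5-C6 bond order of 0.30. The bonds already present stand with a C7-N3 bond order of 1.37, a C1-C6 bond order of 1.46 and an N3-O5 bond order of 1.24. C7-C1 has covered 40% of the way to its product bond order, and O5-C6 has covered 31% of the way to its product bond order. The two forming bonds have made 36% of their change in bond order on average. The blind forecast that the transition state would be early holds: the transition state is early.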